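`c1cc(-c2cn([C@H]3CCCC[C:6]3=[O:4])nn2)cs1.[RuH:1]<-1<-2<-3<-4<-56(<-[NH:3](CC[O]6)C)<-[cH]6[cH]5[cH]4[cH]1[cH]2[cH]36`

The organic partner is a cyclohexanone with a triazole bound through a ring nitrogen to the carbon beside carbonyl carbon C6, and it enters the step as `c1cc(-c2cn([C@H]3CCCC[C:6]3=[O:4])nn2)cs1.[RuH:1]<-1<-2<-3<-4<-56(<-[NH:3](CC[O]6)C)<-[cH]6[cH]5[cH]4[cH]1[cH]2[cH]36>>c1cc(-c2cn([C@H]3CCCC[C@@H:6]3[OH:4])nn2)cs1.[Ru:1]1<-2<-3<-4<-5<-6([N:3](C)CC[O]1)<-[cH]1[cH]2[cH]3[cH]4[cH]6[cH]15`. The triazole carries a thiophene at a ring carbon, and O4 is the ketone oxygen on C6. What happens here is the reduction of a carbonyl group by a ruthenium hydride and the amine bound beside it. In the starting complex Ru1 carries benzene and an amino alkoxide. The hydride H1 sits on Ru1, and H3 sits on N3, the nitrogen that also bears a methyl group and the ethylene link to the alkoxide oxygen. The energies and geometries come from the neural network potential OrbMol v2. By the drawing, C6-H1 and O4-H3 form while Ru1-H1 and N3-H3 break. The drawing ends with a cyclohexanol, and N3 stays on Ru1 as an amide nitrogen beside its methyl group.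

Do the ketone and the ruthenium complex stay together? How far has each hydrogen travelled at the saddle point? Does the path lead straight from ketone to alcohol, or does an ion pair wait on the way? The ends of the path come first. The two molecules form one complex at the start and at the end. No bond lengths are given for the start and the end, as too few were checked.

The geometry of the step lies at the transition state. C6-H1 is 1.20 Å in the transition structure, and Ru1-H1 measures 1.97 Å at the transition state. O4-H3 is 1.42 Å in the transition structure, and at the saddle point N3-H3 stands at 1.12 Å. O4-C6 measures 1.32 Å at the saddle point, and Ru1-N3 measures 2.11 Å at the saddle. The angle Ru1-H1-C6 is 151° in the transition state, and at the transition state the angle N3-H3-O4 comes to 169°. At the transition state the hydride lies nearer to carbon than to the metal but still bridges both, and the proton is on the move. The path runs through to the alcohol, and it is less sure that no ion pair, with the hydride alone moved, lies on the way behind a saddle point of its own.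

OrbMol v2 imitates ωB97M-V/def2-TZVPD, and a small network trained at that level on similar steps corrected the electronic energies. The electronic energies hold no zero-point energy, and a hydrogen moves in this step. The measure is gas-phase electronic energy, from the first minimum. The step passes over a saddle point 11.4 kcal/mol above the start. The barrier is counted from a single conformer and arrangement of the partners, and a lower one may exist. Counted from the start, the final form is 1.2 kcal/mol lower, and the alcohol complex faces a return barrier of 12.6 kcal/mol. The remaining steps of the cycle were not calculated.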